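`[H]/N=C/O[CH2:5][C:3]#[N:7]`

Look at the ring in which the bonds change: at the saddle point the reacting atoms C5, C3 and N7 form a ring of three atoms. Where does that ring come from? Read the reactant, `[H]/N=C/O[CH2:5][C:3]#[N:7]`. The methylene carbon C5 hangs on the oxygen of the imidate part and carries the cyano group through C3, and C3 is triply bonded to N7. Now read the product, `[H]/N=C/O[CH2:5][N+:7]#[C-:3]`. The same methylene carbon is now attached to N7, nitrogen bears a formal positive charge, and C3 sits at the end of the chain with a formal negative charge. So you can list the changes yourself. C5-N7 forms. C5-C3 breaks. The two-atom unit turns round at the methylene carbon, and the rest of the molecule is drawn the same on both sides. The whole step is `[H]/N=C/O[CH2:5][C:3]#[N:7]>>[H]/N=C/O[CH2:5][N+:7]#[C-:3]`.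

What do you want to know next? How high the saddle point stands, and how that height moves when the level of theory is changed. For that you need a convention, so take it down now: the level is B3LYP-D3(BJ)/def2-SVP in the gas phase and the energies are given in electronic energy, unless something else is named; a barrier is counted from the minimum at the reactant end of the path. The saddle point and the minima on both sides were optimised there, and every other level is a single point on those geometries.

How high is the climb at the geometry's own level? The calculation gives a barrier of 60.5 kcal/mol in electronic energy above the minimum at the reactant end of the path at B3LYP-D3(BJ)/def2-SVP in the gas phase. And where does the path end? For the isocyanide side the calculation gives a reaction energy of 17.6 kcal/mol in electronic energy between the minima at the two ends of the path at B3LYP-D3(BJ)/def2-SVP in the gas phase.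

What does the dispersion term do here? Take it away and see: at B3LYP-D3(BJ)/def2-SVP, in electronic energy, the D3(BJ) dispersion term moves the barrier, counted from the minimum at the reactant end of the path, by 0.1 kcal/mol, which counts as about the same.

Now change the functional and the basis set. For the next functional, going from B3LYP-D3(BJ)/def2-SVP to M06-2X/def2-TZVP//B3LYP-D3(BJ)/def2-SVP, in electronic energy in the gas phase, lowers the barrier, counted from the minimum at the reactant end of the path, by 4.0 kcal/mol. The reaction energy there comes out as a reaction energy of 17.3 kcal/mol in electronic energy between the minima at the two ends of the path at M06-2X/def2-TZVP//B3LYP-D3(BJ)/def2-SVP in the gas phase. For the remaining functional, going from B3LYP-D3(BJ)/def2-SVP to ωB97M-V/def2-TZVP//B3LYP-D3(BJ)/def2-SVP, in electronic energy in the gas phase, lowers the barrier, counted from the minimum at the reactant end of the path, by 4.8 kcal/mol. Its value for the two ends of the path is a reaction energy of 17.7 kcal/mol in electronic energy between the minima at the two ends of the path at ωB97M-V/def2-TZVP//B3LYP-D3(BJ)/def2-SVP in the gas phase.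

Do you want all four barriers side by side for your notes? Here they are for this one saddle point: on the geometries optimised at B3LYP-D3(BJ)/def2-SVP, the saddle point's and those of the minima on both sides, the barrier in electronic energy above the minimum at the reactant end of the path in the gas phase comes to 60.7 kcal/mol at B3LYP/def2-SVP, 56.5 kcal/mol at M06-2X/def2-TZVP, 55.8 kcal/mol at ωB97M-V/def2-TZVP and 60.5 kcal/mol at B3LYP-D3(BJ)/def2-SVP.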